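`C1[C@H]2C[C@@H:5]1[CH2:7][O:6]2`

Student: How much does the barrier of this step move when I change the level of theory?

Tutor: Start with the bonds, and leave the energies for a moment. Three bonds are made or broken. C5-H7 forms, C7-H7 breaks, and C5-C7 breaks. The labelled reaction is `C1[C@H]2C[C@@H:5]1[CH2:7][O:6]2>>C1C([O+:6]=[CH-:7])C[CH2:5]1`. In the reactant `[CH2:7]1[O:6][C@H]2C[C@@H:5]1C2`, C7 is a methylene carbon that sits between the ring carbon C5 and the oxygen O6, and H7 is one of its hydrogens. In the product `[CH-:7]=[O+:6]C1C[CH2:5]C1`, C7 is attached to O6 alone and keeps a single hydrogen, while C5 has become a methylene member of a four-membered carbon ring. The drawing puts a formal positive charge on O6 and a formal negative charge on C7, and O6-C7 rises to a double bond. So the bicyclic ether opens, and a hydrogen moves from C7 to its neighbour C5 in the same step.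

At the saddle point the reacting atoms C5, C7 and H7 form a ring of three atoms. That is all the structures tell us. Now the questions. How high is the climb to this saddle point? Where does the product lie against the reactant? And what do the other levels give for both?

Before any number, the convention: energies are given in electronic energy at B3LYP-D3(BJ)/def2-SVP in the gas phase, unless something else is named, and a barrier is counted from the minimum at the reactant end of the path. The saddle point and the minima on both sides were optimised there, and the other levels are single points on those structures.

For the climb, the calculation gives a barrier of 88.6 kcal/mol in electronic energy above the minimum at the reactant end of the path at B3LYP-D3(BJ)/def2-SVP in the gas phase. For the product side it gives a reaction energy in electronic energy between the minima at the two ends of the path at B3LYP-D3(BJ)/def2-SVP in the gas phase that comes to 53.7 kcal/mol.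

Next, keep the basis set and leave out the dispersion term. The calculation then gives a barrier of 89.1 kcal/mol in electronic energy above the minimum at the reactant end of the path at B3LYP/def2-SVP//B3LYP-D3(BJ)/def2-SVP in the gas phase. Set against the geometry's own level, going from B3LYP-D3(BJ)/def2-SVP to B3LYP/def2-SVP//B3LYP-D3(BJ)/def2-SVP, in electronic energy in the gas phase, moves the barrier, counted from the minimum at the reactant end of the path, by 0.5 kcal/mol, which counts as about the same. For the two ends of the path the calculation finds a reaction energy in electronic energy between the minima at the two ends of the path at B3LYP/def2-SVP//B3LYP-D3(BJ)/def2-SVP in the gas phase that comes to 52.7 kcal/mol.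

The remaining level differs in name on both counts. Here the calculation gives a barrier of 91.8 kcal/mol in electronic energy above the minimum at the reactant end of the path at M06-2X/def2-TZVP//B3LYP-D3(BJ)/def2-SVP in the gas phase, and for the product side a reaction energy in electronic energy between the minima at the two ends of the path at M06-2X/def2-TZVP//B3LYP-D3(BJ)/def2-SVP in the gas phase that comes to 56.5 kcal/mol. As for your question about the barrier, going from B3LYP-D3(BJ)/def2-SVP to M06-2X/def2-TZVP//B3LYP-D3(BJ)/def2-SVP, in electronic energy in the gas phase, raises the barrier, counted from the minimum at the reactant end of the path, by 3.2 kcal/mol.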